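`C=[CH:1][NH2:9].N/[CH:5]=[CH:6]\N`

How far apart do two calculations put the barrier of this step, and what allowance does a next step of its kind need?

Let us begin with what the drawing shows at the reacting atoms. One molecule is an ethene with a single amino group: its nitrogen N9 sits on C1, and C1 is double-bonded to an unlabelled methylene end. The other molecule is an ethene with an amino group on each carbon: C5 and C6 are its two alkene carbons, each bearing one hydrogen, and the two amino groups are drawn on the same side of the double bond. Here is the reaction as drawn: `C=[CH:1][NH2:9].N/[CH:5]=[CH:6]\N>>C=[CH:1][C@@H:6](N)[CH:5](N)[NH2:9]`.

The bonds that change in this step: a carbon-carbon bond forms, a carbon-nitrogen bond forms, a carbon-nitrogen bond breaks and a carbon-carbon double bond becomes a single bond; the members of its class, steps that start from two molecules, drawn from a public data set and recomputed here, share this pattern. For the class it counts which bonds change and which of them share an atom, nothing else in the molecules; no member has more than 10 non-hydrogen atoms.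

Now put the labels on those changes. C6-C1 forms and C5-N9 forms, while N9-C1 breaks. C6-C5 drops to a single bond. At the saddle point the reacting atoms C1, C6, C5 and N9 form a ring of four atoms. In the product, C5 bears two amino groups, its own and N9, and C6 bears one amino group and the vinyl group that contains C1.

On geometries from B3LYP-D3(BJ)/def2-SVP throughout: electronic energies in the gas phase, with barriers from the separated molecules. +2.4 kcal/mol: by so much this step's barrier moves from B3LYP-D3(BJ)/def2-SVP, 54.3 kcal/mol, to ωB97M-V/def2-TZVP, 56.7 kcal/mol. Of its class 217 steps are computed alike: for them that move has a median of +3.7 kcal/mol, and eight of ten lie between +2.1 kcal/mol and +5.5 kcal/mol: this step lies inside that span. For a next step computed alike expect the barrier at ωB97M-V/def2-TZVP within 1.8 kcal/mol of its barrier at B3LYP-D3(BJ)/def2-SVP plus the class's median: it held in eight of ten or more of these steps. This step's own barriers, 54.3 kcal/mol at B3LYP-D3(BJ)/def2-SVP and 56.7 kcal/mol at ωB97M-V/def2-TZVP, differ by 2.4 kcal/mol; once the median is added the distance is 1.3 kcal/mol (the sum: 58.0 kcal/mol): within the allowance. This step is itself among the 217 steps counted.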